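Which bonds have to be made and broken in `Fc1c(F)c(F)c(-c2cccc([C:7]3=[CH:3][C:2](=[O:5])[C:6](=[O:1])[O:4]3)c2)c(F)c1F>>Fc1c(F)c(F)c(-c2cccc([C:7]([CH:3]=[C:2]=[O:5])=[O:4])c2)c(F)c1F.[C-:6]#[O+:1]`? O4-C6 and C6-C2 break, and no bond forms between atoms that stood apart.

The step drawn here, read from left to right, is a loss of carbon monoxide from a furan-2,3-dione to an alpha-oxoketene.

What does the reactant consist of? Its core is a five-membered ring of four carbons and one oxygen. Round the ring the atoms run O4, C6, C2, C3, C7 and back to O4. C7 and C3 share the ring's one carbon-carbon double bond. C2 and C6 are neighbouring carbonyl carbons: C2 bears O5 and C6 bears O1, each by a double bond.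

What sits at the reacting atoms beyond the ring? C7 carries a phenyl ring, and that phenyl ring bears a pentafluorophenyl group in the meta position to C7. C3 carries one hydrogen. C2, C6 and O4 carry no further group.

What happens to the other bonds of the ring? C6 leaves with O1 as carbon monoxide, and C6-O1 rises to a triple bond. O4-C7 rises to a double bond. C3-C7 drops to a single bond, and C2-C3 rises to a double bond. O5 stands on C2 by a double bond on both sides of the arrow.

What is new in the product that keeps the aryl group? The ring is gone, and an open chain stands in its place: a ketone at C7, joined through C3 to a ketene end at C2.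

Gas phase, electronic energies, barriers from the reactant at its lowest located minimum; the geometries come from B3LYP-D3(BJ)/def2-SVP. This step's barrier reads 28.1 kcal/mol at B3LYP-D3(BJ)/def2-SVP and 27.9 kcal/mol at ωB97M-V/def2-TZVP, a move by -0.2 kcal/mol. The class's own record, 219 steps computed alike: a median move of -0.5 kcal/mol, eight of ten from -2.4 kcal/mol to +0.3 kcal/mol: this step lies inside that span. A small median move, -0.5 kcal/mol: on a next step of this class computed alike allow for 1.9 kcal/mol around the barrier at B3LYP-D3(BJ)/def2-SVP with the median added: so near the sum came to the barrier at ωB97M-V/def2-TZVP in eight of ten or more of these steps. For this step the sum is 27.6 kcal/mol and the barrier at ωB97M-V/def2-TZVP 27.9 kcal/mol: 0.3 kcal/mol apart, within the allowance.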